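`CO[Si:9]OC.Fc1c(F)c(F)c([SiH3:2])c(F)c1F`

How much does the barrier of this step change when I swap the level of theory?

Look at the bonds Si9-Si2, Si9-H2 and Si2-H2, whose silicon atoms carry labels in the reaction as drawn, `CO[Si:9]OC.Fc1c(F)c(F)c([SiH3:2])c(F)c1F>>CO[SiH:9](OC)[SiH2:2]c1c(F)c(F)c(F)c(F)c1F`. Si9-Si2 forms, Si9-H2 forms, and Si2-H2 breaks. On the left, Si9 carries two methoxy groups and nothing else, and Si2 carries a pentafluorophenyl ring and three hydrogens, H2 among them. On the right, the former H2 stands on Si9, and Si9 and Si2 are joined; Si2 keeps its ring and its other two hydrogens.

As drawn, from left to right, this step is an insertion of a silylene into the Si-H bond of a hydrosilane.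

The saddle point of this step and the minima on both sides were optimised at B3LYP-D3(BJ)/def2-SVP. Every other level in this answer is a single point on those geometries. Your question therefore splits into three. What does each of the other levels do to the barrier of this saddle point? How high is the barrier at each level? And what reaction energy goes with each level?

Unless something else is named, barriers are counted from the complex of the two partners and given in electronic energy, in the gas phase, at B3LYP-D3(BJ)/def2-SVP.

Begin with a new basis set under the same functional. Going from B3LYP-D3(BJ)/def2-SVP to B3LYP-D3(BJ)/def2-TZVP//B3LYP-D3(BJ)/def2-SVP, in electronic energy in the gas phase, lowers the barrier, counted from the complex of the two partners, by 4.2 kcal/mol. The next level carries a different functional and a different basis set. Going from B3LYP-D3(BJ)/def2-SVP to M06-2X/6-311+G(d,p)//B3LYP-D3(BJ)/def2-SVP, in electronic energy in the gas phase, moves the barrier, counted from the complex of the two partners, by 0.6 kcal/mol: the two values count as about the same. A third functional comes now, again with a basis set other than that of the geometry's own level. Going from B3LYP-D3(BJ)/def2-SVP to PBE0-D3(BJ)/def2-TZVP//B3LYP-D3(BJ)/def2-SVP, in electronic energy in the gas phase, lowers the barrier, counted from the complex of the two partners, by 11.1 kcal/mol. Two levels remain, and they share one functional, so the basis set is the one thing that separates them. Take the one with the basis set of the geometry's own level. Going from B3LYP-D3(BJ)/def2-SVP to ωB97X-D/def2-SVP//B3LYP-D3(BJ)/def2-SVP, in electronic energy in the gas phase, lowers the barrier, counted from the complex of the two partners, by 1.7 kcal/mol. Now the same functional with the other basis set. Going from B3LYP-D3(BJ)/def2-SVP to ωB97X-D/def2-TZVP//B3LYP-D3(BJ)/def2-SVP, in electronic energy in the gas phase, lowers the barrier, counted from the complex of the two partners, by 5.8 kcal/mol.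

Each shift starts from one value, and each level has its own barrier, taken here in that same order.

On the geometries optimised at B3LYP-D3(BJ)/def2-SVP, the saddle point's and those of the minima on both sides, the barrier in electronic energy above the complex of the two partners in the gas phase comes to 35.1 kcal/mol at B3LYP-D3(BJ)/def2-SVP, 30.9 kcal/mol at B3LYP-D3(BJ)/def2-TZVP, 35.7 kcal/mol at M06-2X/6-311+G(d,p), 24.0 kcal/mol at PBE0-D3(BJ)/def2-TZVP, 33.4 kcal/mol at ωB97X-D/def2-SVP and 29.3 kcal/mol at ωB97X-D/def2-TZVP.

There remains the energy between the two ends of the path, where Si2-H2 is lost and Si9 holds both the former H2 and Si2. Each level has its own value for this as well, and the order of levels stays as it was. The calculation starts from a -18.0 kcal/mol reaction energy in electronic energy between the minima at the two ends of the path at B3LYP-D3(BJ)/def2-SVP in the gas phase. Beside it stands a -21.4 kcal/mol reaction energy in electronic energy between the minima at the two ends of the path at B3LYP-D3(BJ)/def2-TZVP//B3LYP-D3(BJ)/def2-SVP in the gas phase. Next comes a -18.8 kcal/mol reaction energy in electronic energy between the minima at the two ends of the path at M06-2X/6-311+G(d,p)//B3LYP-D3(BJ)/def2-SVP in the gas phase. The third functional brings a -27.3 kcal/mol reaction energy in electronic energy between the minima at the two ends of the path at PBE0-D3(BJ)/def2-TZVP//B3LYP-D3(BJ)/def2-SVP in the gas phase. The shared functional of the remaining pair brings a -22.0 kcal/mol reaction energy in electronic energy between the minima at the two ends of the path at ωB97X-D/def2-SVP//B3LYP-D3(BJ)/def2-SVP in the gas phase. With the other basis set, the step comes out with a -24.9 kcal/mol reaction energy in electronic energy between the minima at the two ends of the path at ωB97X-D/def2-TZVP//B3LYP-D3(BJ)/def2-SVP in the gas phase.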